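`C[Si](C)(C)[C:7]1=[C:2](Cl)[CH2:5][O:6][C:3](=O)[CH2:1]1>>C[Si](C)(C)[C:7]([C:2](Cl)=[CH2:5])=[CH2:1].O=[C:3]=[O:6]`

`O=[C:3]1[CH2:1][C:7](c2cccc(Cl)c2)=[C:2](Cl)[CH2:5][O:6]1>>O=[C:3]=[O:6].Clc1cccc([C:7](=[CH2:1])[C:2](Cl)=[CH2:5])c1`

The pair shown is made of two reactions of a single class: from left to right as drawn, a retro-hetero-Diels-Alder loss of carbon dioxide from a 3,6-dihydro-2-pyranone to a diene each time.

Both the trimethylsilyl member and the 3-chlorophenyl member start from the same six-membered ring of C1, C7, C2, C5, O6 and C3. In this ring, C3 carries the carbonyl oxygen outside the ring, C2 carries a chlorine atom, C7 and C2 share the ring's double bond, and C1 and C5 are methylene carbons. The left-hand side of each reaction is this one molecule. The right-hand side has two molecules: carbon dioxide, made up of C3, O6 and the carbonyl oxygen, and an open-chain diene with the carbon chain C1, C7, C2, C5. Two bonds break: C1-C3 and C5-O6. C1-C7, C2-C5 and O6-C3 each rise to a double bond, and C7-C2 drops to a single bond. The one group that is changed is the substituent on C7. In the trimethylsilyl member it is a trimethylsilyl group, bound through its silicon atom; in the 3-chlorophenyl member it is a 3-chlorophenyl group, bound through a carbon of the benzene ring. On the left-hand side this group sits on an atom of the ring's double bond, next to C1 and C2 and two bonds from C3 and C5. On the right-hand side it sits on the inner diene carbon C7, which has a double bond to C1 and a single bond to C2.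

Reaction energies are ranked with their signs, the more negative being the lower, and not ranked at 1.0 kcal/mol or less apart; what is compared throughout is the electronic reaction energy in the gas phase; the same structures, those optimised at B3LYP-D3(BJ)/def2-SVP, are used at both levels; both reaction energies are defined alike: the difference between the separate, relaxed molecules of the two sides, with the left-hand side subtracted.

For the reaction energy at M06-2X/def2-TZVP the calculation returns 3.3 kcal/mol for the trimethylsilyl member and 1.3 kcal/mol for the 3-chlorophenyl member; the difference comes to 2.0 kcal/mol, and the lower value belongs to the 3-chlorophenyl member.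

The reaction energies at ωB97M-V/def2-TZVP are 3.2 kcal/mol (the trimethylsilyl member) and 1.2 kcal/mol (the 3-chlorophenyl member); the 3-chlorophenyl member's reaction energy is the lower of the two, by 2.0 kcal/mol.

The 3-chlorophenyl member's reaction energy less the trimethylsilyl member's equals the energy of an exchange on paper, in which the 3-chlorophenyl member's reaction runs forwards and the trimethylsilyl member's backwards.

The step from M06-2X/def2-TZVP to ωB97M-V/def2-TZVP changes the reaction energy of the trimethylsilyl member by -0.1 kcal/mol and that of the 3-chlorophenyl member by -0.1 kcal/mol: the difference stays at -2.0 kcal/mol, the same to the tenth.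

For 387 pairs from 306 reactions of the class, by size, reaction energies shift by 0.3 kcal/mol in the median and differences change by 0.3 kcal/mol; eight in ten differences change by no more than 0.6 kcal/mol; ranking is possible at M06-2X/def2-TZVP for 272 pairs: at ωB97M-V/def2-TZVP the ranking comes out the same in 255, opposite in none, too close to call in 17; that count includes this pair.

On a further pair from this class, take the difference as it stands at M06-2X/def2-TZVP and use that value at ωB97M-V/def2-TZVP: eight pairs out of ten stay within 0.6 kcal/mol; of the 272 ranked pairs the ranking survives in 255; in this class one reaction energy alone shifts no more than a difference changes: 0.3 kcal/mol against 0.3 kcal/mol in the median; the 0.6 kcal/mol reflects how the differences scatter, not how accurate either level is.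

In this pair the difference is the same to the tenth at both settings, within the rule's 0.6 kcal/mol; the ranking is the same both times: the 3-chlorophenyl member lies lower at M06-2X/def2-TZVP and at ωB97M-V/def2-TZVP.

How often such an estimate holds was counted on some computed cases of the class; for further cases it may hold less often.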